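`C/[N:1]=[N+:6](\C)[N-:8]C(=O)C(F)F.C[C:5]#[CH:3]`

Draw the two partners and the reacting ends are plain. The nitrogen chain `C/[N:1]=[N+:6](\C)[N-:8]C(=O)C(F)F` runs N1, N6, N8: N1 and N6 each carry a methyl group, and N8 carries the difluoroacetyl group. The alkyne has a hydrogen on its terminal carbon C3, and its inner carbon C5 carries the group that varies. In the methyl member that alkyne is `[CH:3]#[C:5]C`; in the difluoromethyl member it is `C#CC(F)F`. Everything else on the two drawings is identical.

The new bonds are N1-C3 and N8-C5, and the product is a five-membered ring. N1-N6 drops to a single bond, and C3-C5 goes from triple to double as drawn. The varied group sits directly on C5, an atom that gains a bond, and the acylated nitrogen N8 is the atom that arrives there.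

From the structures alone, what should that swap do? The forecaster reasoned that the nitrogen chain would behave as the electron-rich partner. It reasoned that the barrier would depend on how well the filled orbital of the chain could mix with the empty orbital of the alkyne. It reasoned that the two fluorines would lower that empty orbital and make C5 electron-poor. The forecaster thought a methyl group would do the opposite. The forecaster concluded that electronics would decide the pair. It expected the difluoromethyl alkyne to have the lower barrier, and it guessed a size for the gap.

Energies are given in electronic energy at ωB97M-V/def2-TZVP//B3LYP-D3(BJ)/def2-SVP in the gas phase, unless something else is named, and a barrier is counted from the separated molecules. For the direction of the effect, the blind forecast that the difluoromethyl member would have the lower barrier holds: the barrier in electronic energy above the separated molecules at ωB97M-V/def2-TZVP//B3LYP-D3(BJ)/def2-SVP in the gas phase for the methyl member, 12.6 kcal/mol, is higher than that for the difluoromethyl member, 8.0 kcal/mol. The blind forecast of 2.5 kcal/mol for the gap by which the difluoromethyl member would lie below the other, both barriers taken in electronic energy above the separated molecules at ωB97M-V/def2-TZVP//B3LYP-D3(BJ)/def2-SVP in the gas phase, came out 2.1 kcal/mol too small. Put as one figure, the barrier in electronic energy above the separated molecules at ωB97M-V/def2-TZVP//B3LYP-D3(BJ)/def2-SVP in the gas phase of the difluoromethyl member lies 4.6 kcal/mol below that of the methyl member.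

That leaves the transition states, and a chemist looks first at the spot where the group was changed. The group stands on C5. The bond to ask about next is N8-C5, the new bond at that carbon. N8-C5 at the transition state of the methyl member, 2.28 Å, is longer than that bond at the transition state of the difluoromethyl member, 2.22 Å.

The other new bond goes to C3, the terminal carbon. How do the two new bonds compare inside each structure? N1-C3 at the transition state of the methyl member, 2.05 Å, is shorter than N8-C5, 2.28 Å. N8-C5 at the transition state of the difluoromethyl member, 2.22 Å, is longer than N1-C3, 2.08 Å.

How far the bonds have come needs a yardstick: the bond orders are of Wiberg's kind, in the IAO basis, at B3LYP-D3(BJ)/def2-SVP. The two members are about the same in the N1-C3 distance, the mean share of their change in bond order that the two forming bonds have made and the synchronicity, all at the transition state. Judged along the path, the transition state is early in both members.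

Now the end of the step, with the ring closed and both new bonds in place. The reaction energy in electronic energy between the separate, relaxed molecules of the two sides at ωB97M-V/def2-TZVP//B3LYP-D3(BJ)/def2-SVP in the gas phase for the difluoromethyl member, -66.7 kcal/mol, is lower than that for the methyl member, -62.0 kcal/mol.

For a second look at the barriers, the barrier in electronic energy above the separated molecules at B3LYP-D3(BJ)/def2-SVP in the gas phase for the methyl member, 5.5 kcal/mol, is higher than that for the difluoromethyl member, 1.3 kcal/mol.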